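How high is the barrier of the step below at each of five levels of theory, all of them using one set of optimised geometries?

The bonds to be made in `O=C1CC[N+:1](=[CH2:4])[N-:3]1.CC(=O)N(C)C[C:2]#[CH:8]>>CC(=O)N(C)C[C:2]1=[CH:8][N:3]2C(=O)CC[N:1]2[CH2:4]1` are C4-C2 and N3-C8. In `[CH2:4]=[N+:1]1CCC(=O)[N-:3]1`, C4 is the methylene carbon on the positively charged N1, and N3 is the negatively charged ring nitrogen beside the carbonyl carbon. In `[CH:8]#[C:2]CN(C)C(C)=O`, C2 and C8 are the carbons of the terminal triple bond: C8 carries the hydrogen, and C2 carries the methylene group on the amide nitrogen. Nothing breaks outright, though C4-N1 drops to a single bond, and C2-C8, triple on the left, is double on the right. The two new bonds close a five-membered ring of C2, C8, N3, N1 and C4, so the product holds two five-membered rings that share N1 and N3. The step drawn here, read from left to right, is a 1,3-dipolar cycloaddition of an azomethine imine to an alkyne.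

The saddle point of this step and the minima on both sides were optimised at B3LYP-D3(BJ)/def2-SVP, and each other level enters as a single point on those geometries. How far does each single point move the barrier from its value at the level of the optimisation, and in which direction? And how high is the barrier itself at each level? The setting, unless another is named: electronic energy, B3LYP-D3(BJ)/def2-SVP, the gas phase, with a barrier measured from the separated molecules.

The shifts come first, one level at a time. For the first single point, from B3LYP-D3(BJ)/def2-SVP to B3LYP/6-31G(d)//B3LYP-D3(BJ)/def2-SVP the barrier, counted from the separated molecules, rises by 8.3 kcal/mol; both barriers are in electronic energy in the gas phase. For the second, which keeps the basis set of the first, from B3LYP-D3(BJ)/def2-SVP to M06-2X/6-31G(d)//B3LYP-D3(BJ)/def2-SVP the barrier, counted from the separated molecules, rises by 1.2 kcal/mol; both barriers are in electronic energy in the gas phase. For the third, with a basis set of its own, from B3LYP-D3(BJ)/def2-SVP to ωB97X-D/def2-TZVP//B3LYP-D3(BJ)/def2-SVP the barrier, counted from the separated molecules, rises by 6.7 kcal/mol; both barriers are in electronic energy in the gas phase. For the fourth, which shares its basis set with the level of the optimisation, from B3LYP-D3(BJ)/def2-SVP to PBE0-D3(BJ)/def2-SVP//B3LYP-D3(BJ)/def2-SVP the barrier, counted from the separated molecules, falls by 1.4 kcal/mol; both barriers are in electronic energy in the gas phase.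

Now the barriers themselves, in the same order of levels. The starting value is a barrier of 2.4 kcal/mol in electronic energy above the separated molecules at B3LYP-D3(BJ)/def2-SVP in the gas phase. The first single point yields a barrier of 10.7 kcal/mol in electronic energy above the separated molecules at B3LYP/6-31G(d)//B3LYP-D3(BJ)/def2-SVP in the gas phase. The second comes to a barrier of 3.6 kcal/mol in electronic energy above the separated molecules at M06-2X/6-31G(d)//B3LYP-D3(BJ)/def2-SVP in the gas phase. The third has a barrier of 9.1 kcal/mol in electronic energy above the separated molecules at ωB97X-D/def2-TZVP//B3LYP-D3(BJ)/def2-SVP in the gas phase. The fourth has a barrier of 1.0 kcal/mol in electronic energy above the separated molecules at PBE0-D3(BJ)/def2-SVP//B3LYP-D3(BJ)/def2-SVP in the gas phase and, with the complex as the zero, a barrier of 13.8 kcal/mol in electronic energy above the complex of the two partners at PBE0-D3(BJ)/def2-SVP//B3LYP-D3(BJ)/def2-SVP in the gas phase. One caution: in a basis of this size each partner borrows the other's basis functions once the two are close, which lowers the complex and the transition state by a few kcal/mol against the separated molecules (basis-set superposition).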